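`[Pd+:1]<-1([CH2:3][CH2:4]c2ncnc3c2ncn3[C@H]2C[C@H]3C[C@@H]2C[C@@H]3Oc2ccccc2)<-[n:5]2ccc(cc2-c2[n:6]1ccc(c2)C(C)(C)C)C(C)(C)C`

Start with the organic partner, a purine that hangs by a ring carbon from C4. C4 is bonded to C3, and C3 is bonded to Pd1, which puts the metal at the end of this chain. At a ring nitrogen the purine carries a norbornane cage, and a phenoxy group sits on another carbon of that cage. Here is the step, start and end: `[Pd+:1]<-1([CH2:3][CH2:4]c2ncnc3c2ncn3[C@H]2C[C@H]3C[C@@H]2C[C@@H]3Oc2ccccc2)<-[n:5]2ccc(cc2-c2[n:6]1ccc(c2)C(C)(C)C)C(C)(C)C>>[PdH+:1]<-1<-2(<-[CH2:3]=[CH:4]1c1c3ncn([C@H]4C[C@H]5C[C@@H]4C[C@@H]5Oc4ccccc4)c3ncn1)<-[n:6]1c(cc(C(C)(C)C)cc1)-c1[n:5]2ccc(C(C)(C)C)c1`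

The change drawn is a beta-hydride elimination at cationic palladium. Who else sits on the metal? In the starting complex Pd1 bears di-tert-butylbipyridine. Its ring nitrogens are labelled N5 and N6, and a tert-butyl group sits on each ring. The complex holds a single positive charge, and the counterion was left out. You can treat the cage, the phenoxy group and the purine as passengers, for none of them carries a label. The source of energies and structures is the neural network potential OrbMol v2.

Which atoms take part? By the drawing, Pd1-H4 forms, and C4-H4 breaks; C4 joins Pd1 as part of the bound alkene. Now read the drawing for its gaps. Does H4 touch the metal at the start? At the start H4 and C4 are held by Pd1 in an agostic contact, which the drawing omits. And where do the groups stand around Pd1? On Pd1, C3 lies opposite N5 at the start and the former H4 opposite N6 at the end; forms with the ligands rearranged were left out.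

Let us walk through the three points, and follow H4 first. C4-H4 is 1.23 Å before the step and 1.68 Å in the transition state. Pd1-H4 is 1.54 Å in the transition structure and 1.51 Å after the step. Then turn to the chain carbons on the metal. Pd1-C4 is 2.26 Å before the step and 2.20 Å in the transition structure, and Pd1-C3 is 1.99 Å before the step, 2.08 Å at the saddle point and 2.20 Å after the step. What happens between those carbons? C3-C4 comes to 1.40 Å at the transition state, against 1.48 Å before the step and 1.37 Å after the step. And what do the ligand nitrogens do? Pd1-N6 passes from 2.07 Å through 2.13 Å at the transition state to 2.17 Å, and at the saddle point Pd1-N5 is 2.10 Å; it is 2.13 Å before the step and 2.06 Å after the step.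

What about the energies? OrbMol v2 was fitted to ωB97M-V/def2-TZVPD; a small network taught at that level on similar steps corrected the electronic energies. Electronic energies include no zero-point energy, while a hydrogen moves in this step. Gas-phase electronic energy is meant, measured from the starting minimum. On its way to the saddle point the system crosses a 3.5 kcal/mol barrier. The path was followed from one starting conformer. How does the step end? Counted from the start, the final form is 1.4 kcal/mol higher. What weight can you give these figures? In one direction, forward or back, the barrier lies near the method's error.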